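Two trifluoromethyl groups stand close to the reacting atoms in `O=C(C(F)(F)F)[C:8]([CH:1]=[C:5]=[O:2])=[O:9].FC(F)(F)[CH:4]=[O:3]>>O=C(C(F)(F)F)[C:8]1=[CH:1][C:5](=[O:2])[O:3][C@@H:4](C(F)(F)F)[O:9]1`. One sits on the aldehyde carbon C4, which is doubly bonded to O3. The other belongs to the trifluoroacetyl group on C8, a carbonyl carbon that also bears O9 and is joined to C1. C1 carries one hydrogen and is bonded to the central ketene carbon C5, which bears O2.

As drawn, from left to right, this step is a [4+2] cycloaddition of an alpha-oxoketene with a carbonyl compound to a 1,3-dioxin-4-one.

Two bonds form, O9-C4 and C5-O3. C8-C1 rises to a double bond, while O9-C8, C1-C5 and C4-O3 each drop to a single bond. The drawn product holds a six-membered ring with two ring oxygens. C4 becomes a stereocentre.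

From the structures alone, the energy of this step can be estimated in outline. The forecaster reasoned that the trifluoromethyl group leaves C4 extremely poor in electrons, so that even a weak nucleophile such as O9 should add to it readily. The trifluoroacetyl group should pull electron density out of the ketene partner and make C5 a better electrophile toward O3. A low barrier above the separated molecules was therefore expected. Two pi bonds should give way to two sigma bonds, and the cumulated ketene should be relieved. The forecaster concluded that the ring closure should release a clear amount of energy. Loss of conjugation within the ketene partner should temper that release.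

Energies are given in electronic energy at ωB97M-V/def2-TZVP//B3LYP-D3(BJ)/def2-SVP in the gas phase, unless something else is named, and a barrier is counted from the separated molecules. The calculation finds a 4.3 kcal/mol barrier in electronic energy above the separated molecules at ωB97M-V/def2-TZVP//B3LYP-D3(BJ)/def2-SVP in the gas phase. The blind forecast of 11.0 kcal/mol for the barrier in electronic energy above the separated molecules at ωB97M-V/def2-TZVP//B3LYP-D3(BJ)/def2-SVP in the gas phase was 6.7 kcal/mol too high.

The same saddle point carries other numbers once vibrations enter. Next comes a 5.9 kcal/mol barrier in electronic energy with zero-point energy above the separated molecules at ωB97M-V/def2-TZVP//B3LYP-D3(BJ)/def2-SVP in the gas phase. The thermal correction then brings a 5.4 kcal/mol barrier in enthalpy above the separated molecules at ωB97M-V/def2-TZVP//B3LYP-D3(BJ)/def2-SVP in the gas phase.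

The free energy of activation is the difference in free energy between the saddle point and the separated reactants in their chosen standard state, the quantity that enters a rate expression. Going from electronic energy to free energy (harmonic, 1 atm) at B3LYP-D3(BJ)/def2-SVP in the gas phase raises the barrier, counted from the separated molecules, by 14.4 kcal/mol. The corresponding value is an 18.7 kcal/mol barrier in free energy (harmonic, 1 atm) above the separated molecules at ωB97M-V/def2-TZVP//B3LYP-D3(BJ)/def2-SVP in the gas phase. A separate treatment of the soft vibrations gives a 19.9 kcal/mol barrier in free energy (low modes after Grimme, 1 atm) above the separated molecules at ωB97M-V/def2-TZVP//B3LYP-D3(BJ)/def2-SVP in the gas phase. Changing the standard state brings a 16.9 kcal/mol barrier in free energy (harmonic, 1 M) above the separated molecules at ωB97M-V/def2-TZVP//B3LYP-D3(BJ)/def2-SVP in the gas phase. Both changes at once give an 18.1 kcal/mol barrier in free energy (low modes after Grimme, 1 M) above the separated molecules at ωB97M-V/def2-TZVP//B3LYP-D3(BJ)/def2-SVP in the gas phase.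

The step ends at the dioxinone ring. The path shows a -23.8 kcal/mol reaction energy in electronic energy between the minima at the two ends of the path at B3LYP-D3(BJ)/def2-SVP in the gas phase. It also shows a -25.0 kcal/mol reaction energy in electronic energy between the minima at the two ends of the path at ωB97M-V/def2-TZVP//B3LYP-D3(BJ)/def2-SVP in the gas phase. The step has a -30.2 kcal/mol reaction energy in electronic energy between the separate, relaxed molecules of the two sides at ωB97M-V/def2-TZVP//B3LYP-D3(BJ)/def2-SVP in the gas phase. The blind forecast of -24.0 kcal/mol for the reaction energy in electronic energy between the separate, relaxed molecules of the two sides at ωB97M-V/def2-TZVP//B3LYP-D3(BJ)/def2-SVP in the gas phase was 6.2 kcal/mol too high.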